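A: Start from the drawing, `C[C:1]12[NH+:5]=[C-:3][CH:7]1[CH:6]2N`. C1 carries a methyl group and is bonded to N5, C7 and C6. C6 carries an amino group. C7 sits between C1, C6 and the carbon C3, which is drawn with a negative formal charge next to the positively charged N5.

B: So C1, C6 and C7 make a three-membered ring, and C1, N5, C3 and C7 a four-membered one, sharing the C1-C7 edge. What does the product look like?

A: It is the open chain `C/[C:1]([NH:5][C:3]#[CH:7])=[CH:6]/N`. C1-C7 breaks and C6-C7 breaks. C7 keeps only C3 as a carbon neighbour, and the C3-C7 bond is drawn triple in the product. C1-C6 rises to a double bond, with the methyl group and N5 on C1 and the amino group on C6. N5-C3 drops to a single bond.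

B: Both rings open in the same step, then, and the formal charges vanish. What do the reacting atoms look like at the saddle point?

A: Three of the five labelled atoms form a ring there, and a bond that changes lies outside it.

B: Now the energy. How high is the barrier, and counted from where?

A: The convention comes before any value: barriers are counted from the minimum at the reactant end of the path; unless something else is named they are given in electronic energy, in the gas phase, at B3LYP-D3(BJ)/def2-SVP. For this ring opening the optimisation leads to a barrier in electronic energy above the minimum at the reactant end of the path at B3LYP-D3(BJ)/def2-SVP in the gas phase that comes to 18.5 kcal/mol.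

B: And the energy between the two ends of the path?

A: The same geometries yield a reaction energy in electronic energy between the minima at the two ends of the path at B3LYP-D3(BJ)/def2-SVP in the gas phase that comes to -43.0 kcal/mol.

B: The other levels are single points on these optimised structures. What does the same functional give once its dispersion term is left off?

A: There the result is a barrier in electronic energy above the minimum at the reactant end of the path at B3LYP/def2-SVP//B3LYP-D3(BJ)/def2-SVP in the gas phase that comes to 19.2 kcal/mol. Set against the level of the geometries, in electronic energy in the gas phase, the change from B3LYP-D3(BJ)/def2-SVP to B3LYP/def2-SVP//B3LYP-D3(BJ)/def2-SVP moves the barrier, counted from the minimum at the reactant end of the path, by 0.7 kcal/mol, which counts as about the same. The accompanying value is a reaction energy in electronic energy between the minima at the two ends of the path at B3LYP/def2-SVP//B3LYP-D3(BJ)/def2-SVP in the gas phase that comes to -43.7 kcal/mol.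

B: And the remaining level, with another functional and another basis set?

A: For the step as a whole it has a reaction energy in electronic energy between the minima at the two ends of the path at ωB97M-V/def2-TZVP//B3LYP-D3(BJ)/def2-SVP in the gas phase that comes to -36.6 kcal/mol. The saddle point comes with a barrier in electronic energy above the minimum at the reactant end of the path at ωB97M-V/def2-TZVP//B3LYP-D3(BJ)/def2-SVP in the gas phase that comes to 25.9 kcal/mol.

B: How does that stand against the level of the geometries?

A: As for the barrier, in electronic energy in the gas phase, the change from B3LYP-D3(BJ)/def2-SVP to ωB97M-V/def2-TZVP//B3LYP-D3(BJ)/def2-SVP raises the barrier, counted from the minimum at the reactant end of the path, by 7.3 kcal/mol.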